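Picture what the forecaster had on the desk: the structures, the bonds that change, the level, the medium and the question. It saw no orbital energy, no charge, no bond order and no computed energy of any kind. Here is the step in front of it, and in front of you: `CO[C:7](=O)[CH-:3]S(C)(=O)=O.CN[C:9](=O)[CH:4]=[CH2:5]>>CN/[C:9]([O-])=[CH:4]/[CH2:5][C@H:3](S(C)(=O)=O)[C:7](=O)OC`.

As drawn, from left to right, this step is a conjugate addition to an unsaturated carbonyl compound. Partner A is `CO[C:7](=O)[CH-:3]S(C)(=O)=O`, which bears C3 and C7, and partner B is `[CH2:5]=[CH:4][C:9](=O)NC`, which bears C4, C5 and C9.

What can you read off the drawing? C3 carries a formal negative charge and stands between the ester group and the methylsulfonyl group. C5 is the terminal carbon of the double bond to C4, and C4 is attached to C9, the carbonyl carbon of the amide group, whose nitrogen bears a methyl group. In the step C3-C5 forms, C5-C4 drops to a single bond, C4-C9 rises to a double bond and the bond from C9 to its oxygen drops to a single bond. The negative charge ends up on the oxygen on C9.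

What would you forecast from that alone? The forecaster reasoned that the ester and methylsulfonyl groups on C3 left a soft and rather weak nucleophile. The forecaster argued that donation from the nitrogen lone pair into the carbonyl made the amide a weak acceptor. The forecaster judged that the barrier should combine an intrinsic electronic part with the entropic penalty of bringing two molecules together. The forecaster concluded that a weak nucleophile meeting a weak acceptor should give a central transition state. The forecaster expected a fairly developed C3-C5 bond at that point.

Turn now to the calculation, and begin with the separate partners. Their frontier orbitals include the HOMO of partner A at -5.7 eV at B3LYP-D3(BJ)/ma-def2-SVP (with p functions on hydrogen) and the LUMO of partner B at -1.4 eV at B3LYP-D3(BJ)/ma-def2-SVP (with p functions on hydrogen). Which pairing of orbitals has the narrower gap? The gap from the HOMO of partner B to the LUMO of partner A at B3LYP-D3(BJ)/ma-def2-SVP (with p functions on hydrogen), 7.6 eV, is larger than the gap from the HOMO of partner A to the LUMO of partner B at B3LYP-D3(BJ)/ma-def2-SVP (with p functions on hydrogen), 4.3 eV.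

Next, the saddle point itself. It carries a single imaginary frequency of 474i cm-1, and along the path the bonds change in one stage.

Where does the new bond end up? The path finishes with C3-C5 measuring 1.55 Å at the product end of the path. And at the saddle point? The optimised structure has C3-C5 measuring 1.98 Å at the transition state. The forecast of 2.15 Å for C3-C5 came out 0.17 Å too long.

Before you read on, note that the charges are IAO charges and the bond orders are of Wiberg's kind, in the IAO basis, at B3LYP-D3(BJ)/ma-def2-SVP (with p functions on hydrogen). Where has the charge gone? C3 shows -0.70 e on C3 at the reactant end of the path and -0.49 e on C3 at the transition state. C5, the carbon under attack, shows -0.24 e on C5 at the reactant end of the path and -0.20 e on C5 at the transition state. Between the two molecules, partner A has given up 0.47 e of charge at the transition state, and partner B has taken up 0.47 e of charge at the transition state.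

How far have the bonds come? The new bond has a bond order of 0.54 for C3-C5 at the transition state, and C3-C5 stands at 56% of its change in bond order. Elsewhere in the skeleton the saddle point has a bond order of 1.37 for C5-C4, a bond order of 1.24 for C4-C9 and a bond order of 1.10 for C7-C3. On its place along the path, the blind forecast that the transition state would be central holds: the saddle point is central.

Now the energies: energies are given in free energy (low modes after Grimme, 1 M) at ωB97M-V/def2-TZVP//B3LYP-D3(BJ)/ma-def2-SVP (with p functions on hydrogen) in a conductor-like polarizable continuum model of dimethyl sulfoxide and a barrier is counted from the separated molecules, unless something else is named; the geometries were optimised in that medium too. The two sides of the step lie apart by a reaction energy of 14.3 kcal/mol at ωB97M-V/def2-TZVP//B3LYP-D3(BJ)/ma-def2-SVP (with p functions on hydrogen) in a conductor-like polarizable continuum model of dimethyl sulfoxide, in free energy (low modes after Grimme, 1 M), between the separate, relaxed molecules of the two sides. How high is the pass between them? The climb comes out as a barrier of 27.8 kcal/mol at ωB97M-V/def2-TZVP//B3LYP-D3(BJ)/ma-def2-SVP (with p functions on hydrogen) in a conductor-like polarizable continuum model of dimethyl sulfoxide, in free energy (low modes after Grimme, 1 M), above the separated molecules. The blind forecast of 20.0 kcal/mol for the barrier in free energy (low modes after Grimme, 1 M) above the separated molecules at ωB97M-V/def2-TZVP//B3LYP-D3(BJ)/ma-def2-SVP (with p functions on hydrogen) in a conductor-like polarizable continuum model of dimethyl sulfoxide came out 7.8 kcal/mol too low.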